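`c1cccc(c1)Cn1c(=[O:1])[c:6]2c(n(c1=O)C)nc[cH:5][c:7]2-[c:8]1[c:9]([F:10])ccc[cH:3]1`

The part that moves is the bond C7-C8, which joins a fluorinated benzene ring to the pyridine ring of a fused bicycle. The molecule is drawn as follows: `c1cccc(c1)Cn1c(=[O:1])[c:6]2c(n(c1=O)C)nc[cH:5][c:7]2-[c:8]1[c:9]([F:10])ccc[cH:3]1`. What happens here is the passage of two linked aromatic rings through a common plane. Around C7-C8, C9 bears a fluorine, C3 bears a hydrogen, C6 belongs to a fused ring and C5 bears a hydrogen. The carbonyl oxygen O1 sits on the carbon bonded to C6, and the other ring of the bicycle carries a methyl group and a benzyl group on its nitrogen atoms. Going through the plane brings C6 past C3 and C5 past C9. OrbMol v2 (a neural network potential) provided both energies and geometries.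

The forecaster began with the sides of the fused ring: C5 carried only H5 and left that side open, while the carbonyl beside C6 pointed O1 straight into the peri position, close to C8. This arrangement, like that of a peri-substituted aryl naphthalene, was taken to control the geometry. At the start the aryl ring was expected to sit well out of plane, its ortho atoms straddling O1, with the fluorine adding a modest demand and some repulsion towards that oxygen; the peri oxygen was judged more demanding than an ortho hydrogen, though the ring had no other large ortho group. For the passage through the plane, the forecaster pressed the small side of the ring, C3 with H3, against the carbonyl and let the fluorine on C9 face H5, and judged this the easier passage, as the fluorine avoided the oxygen. Even so, H3 had to slip very close to O1, and the forecaster foresaw splaying at C7-C8 and at the carbonyl, together with out-of-plane buckling, with a weak attraction between H3 and O1 offering only slight relief. The contact of the fluorine with H5 was counted as a further cost, and the conjugation gained in the flat form as small. The barrier was therefore placed above that of an ordinary ortho-fluoro biaryl and below that of a doubly hindered one.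

The potential stands in for ωB97M-V with def2-TZVPD. The angle between the two ring planes is about 60° in the first minimum, 13° at the transition state and about 70° in the second minimum. At the transition state the torsion C6-C7-C8-C9 comes to 160°. Along the path, C7-C8 goes from 1.48 Å through 1.50 Å at the transition state to 1.49 Å. The angle C7-C8-C3 moves from 121° in the first minimum to 124° in the transition structure and to 121° in the second minimum. On the edge where C6 faces C3, the closest contact at the transition state is O1···H3 at 1.95 Å. Where C5 passes C9, the nearest approach is H5···F10 at 2.00 Å. For the twist at the start the guess, 60°, equals what was computed. Barriers count from the first minimum, as gas-phase electronic energy. The passage has a barrier of 16.1 kcal/mol. One starting conformer underlies the barrier. The path also carries a return barrier of 15.1 kcal/mol, and the end lies 1.0 kcal/mol above the start. For the barrier the guess came to 15.0 kcal/mol, 1.1 kcal/mol too low. Only this passage was computed, not the one that brings C6 past C9.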